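A: The bonds to name in `C[C:8]1=[C:9](c2cccc([N+](=O)[O-])c2)[CH2:3]O[CH2:4]1>>C[c:8]1[c:9](-c2cccc([N+](=O)[O-])c2)[cH:3]o[cH:4]1.[H][H]` are H3-C3, C4-H4 and H3-H4.

B: Which way does each of them go?

A: H3-C3 and C4-H4 break, and H3-H4 forms. Inside the ring, C3-C9 and C8-C4 gain double-bond character, while C9-C8 drops to a single bond. The ring oxygen is bonded to C3 and C4, the nitrophenyl group stands on C9 and the methyl group stands on C8.

A: As drawn, from left to right, this step is a loss of dihydrogen from a five-membered ring (a 1,4-elimination across the ring).

B: How high is the saddle point for that step, and which number do we call the barrier?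

A: We need a convention for that. Barriers are counted from the reactant at its lowest located minimum; unless something else is named they are given in electronic energy, in the gas phase, at ωB97M-V/def2-TZVP//B3LYP-D3(BJ)/def2-SVP.

B: So what is the starting figure?

A: On that footing the step has a barrier in electronic energy above the reactant at its lowest located minimum at ωB97M-V/def2-TZVP//B3LYP-D3(BJ)/def2-SVP in the gas phase that comes to 54.1 kcal/mol.

B: That is the bare electronic energy. Where does the saddle point stand once vibrations enter?

A: With zero-point energy included, the calculation places a barrier in electronic energy with zero-point energy above the reactant at its lowest located minimum at ωB97M-V/def2-TZVP//B3LYP-D3(BJ)/def2-SVP in the gas phase that comes to 49.5 kcal/mol.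

B: And the enthalpy?

A: Here the step shows a barrier in enthalpy above the reactant at its lowest located minimum at ωB97M-V/def2-TZVP//B3LYP-D3(BJ)/def2-SVP in the gas phase that comes to 49.1 kcal/mol.

B: Now the free energy.

A: The harmonic treatment yields a barrier in free energy (harmonic, 1 atm) above the reactant at its lowest located minimum at ωB97M-V/def2-TZVP//B3LYP-D3(BJ)/def2-SVP in the gas phase that comes to 50.2 kcal/mol. With low modes taken after Grimme, the step has a barrier in free energy (low modes after Grimme, 1 atm) above the reactant at its lowest located minimum at ωB97M-V/def2-TZVP//B3LYP-D3(BJ)/def2-SVP in the gas phase that comes to 50.1 kcal/mol.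

B: What does the standard state stand for?

A: The standard state of a free energy names the reference concentration or pressure at which every species is counted, whether it is a gas or a dissolved substance. On the molar state, the harmonic treatment yields a barrier in free energy (harmonic, 1 M) above the reactant at its lowest located minimum at ωB97M-V/def2-TZVP//B3LYP-D3(BJ)/def2-SVP in the gas phase that comes to 50.2 kcal/mol. The same state with the Grimme treatment brings a barrier in free energy (low modes after Grimme, 1 M) above the reactant at its lowest located minimum at ωB97M-V/def2-TZVP//B3LYP-D3(BJ)/def2-SVP in the gas phase that comes to 50.1 kcal/mol.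

B: All of that rests on one set of structures. What do other levels give for those same structures?

A: With the saddle point and the minima on both sides kept as optimised at B3LYP-D3(BJ)/def2-SVP, the barrier in electronic energy above the reactant at its lowest located minimum in the gas phase comes to 51.1 kcal/mol at B3LYP-D3(BJ)/def2-SVP, 54.3 kcal/mol at B3LYP-D3(BJ)/6-31G(d), 52.8 kcal/mol at B3LYP-D3(BJ)/def2-TZVP, 50.3 kcal/mol at PBE0-D3(BJ)/def2-SVP and 54.1 kcal/mol at ωB97M-V/def2-TZVP.

B: How does each compare with the level of the geometries themselves?

A: Taking them one at a time, in electronic energy in the gas phase, the change from B3LYP-D3(BJ)/def2-SVP to B3LYP-D3(BJ)/6-31G(d)//B3LYP-D3(BJ)/def2-SVP raises the barrier, counted from the reactant at its lowest located minimum, by 3.2 kcal/mol. Next, in electronic energy in the gas phase, the change from B3LYP-D3(BJ)/def2-SVP to B3LYP-D3(BJ)/def2-TZVP//B3LYP-D3(BJ)/def2-SVP raises the barrier, counted from the reactant at its lowest located minimum, by 1.7 kcal/mol. Then, in electronic energy in the gas phase, the change from B3LYP-D3(BJ)/def2-SVP to PBE0-D3(BJ)/def2-SVP//B3LYP-D3(BJ)/def2-SVP moves the barrier, counted from the reactant at its lowest located minimum, by 0.8 kcal/mol, which counts as about the same.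

B: Where does the step lead?

A: The path ends with a reaction energy of 13.0 kcal/mol in electronic energy between the minima at the two ends of the path at B3LYP-D3(BJ)/def2-SVP in the gas phase. It also has a reaction energy of 14.4 kcal/mol in electronic energy between the minima at the two ends of the path at ωB97M-V/def2-TZVP//B3LYP-D3(BJ)/def2-SVP in the gas phase.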